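A: Start with the drawn molecule, `C[C@@:4]1(c2ccoc2)[CH:2]=[CH:8][C:6]1=O`. It holds a four-membered ring, and a furan ring and a methyl group hang from one ring carbon. That carbon is C4, bonded to C2 and C6 within the ring, so it carries no hydrogen. C6 is the carbonyl carbon, with its oxygen drawn as a double bond. C2 and C8 share the ring's carbon-carbon double bond, each with one hydrogen.

B: So the furan ring and the methyl group both sit on a reacting atom, and the carbonyl group sits right next to it. What does the step do to those atoms?

A: On the Z-alkene path it runs `C[C@@:4]1(c2ccoc2)[CH:2]=[CH:8][C:6]1=O>>C/[C:4](c1ccoc1)=[CH:2]/[CH:8]=[C:6]=O`. C6-C4 breaks. C2-C4 rises to a double bond. C8-C2 drops to a single bond. C6-C8 rises to a double bond. C6 ends up with two double bonds, one to C8 and one to oxygen.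

B: And the rival path?

A: The E-alkene path runs `C[C@@:4]1(c2ccoc2)[CH:2]=[CH:8][C:6]1=O>>C/[C:4](c1ccoc1)=[CH:2]\[CH:8]=[C:6]=O`. It starts from the same reactant and breaks the same bond.

B: Then the bonds set up no fork at all. Only the names differ?

A: No, the products differ too. The two products are `C/[C:4](=[CH:2]/[CH:8]=[C:6]=O)c1ccoc1`, the Z-alkene, and `C/[C:4](=[CH:2]\[CH:8]=[C:6]=O)c1ccoc1`, the E-alkene. They have the same atoms and connections and differ in the configuration at the C2-C4 double bond.

B: That leaves several questions open. How high is the barrier on each path, counted from the shared reactant? Which path is favoured? Do the two transition states differ in position, in the breaking bond, or in charge?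

A: Take the barriers, with one convention in place: what follows is electronic energy at ωB97M-V/def2-TZVP on geometries from B3LYP-D3(BJ)/def2-SVP in the gas phase wherever nothing else is named, with each barrier counted from the reactant at its lowest located minimum.

B: What do the two paths come to?

A: In the calculation, from the E-alkene path to the Z-alkene path the barrier in electronic energy above the reactant at its lowest located minimum at ωB97M-V/def2-TZVP//B3LYP-D3(BJ)/def2-SVP in the gas phase goes up by 1.4 kcal/mol, from 27.6 kcal/mol to 29.0 kcal/mol.

B: And the verdict between them?

A: The E-alkene path is favoured over the Z-alkene path, of the paths computed.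

B: Now the transition states themselves. Where do they stand along the path?

A: One definition for what comes next: by bond order is meant the Wiberg bond order in the IAO basis, by charge the IAO charge, at B3LYP-D3(BJ)/def2-SVP. As for position, the transition state is central in both paths.

B: What about the breaking bond and the two carbons at its ends?

A: The two paths are about the same in the C6-C4 distance, the charge on C6 and the charge on C4, all at the transition state.

B: Now the far end of each path. What separates the reactant from each product?

A: The reaction energy in electronic energy between the reactant and the product, each at its lowest located minimum at ωB97M-V/def2-TZVP//B3LYP-D3(BJ)/def2-SVP in the gas phase on the E-alkene path, -5.6 kcal/mol, and that on the Z-alkene path, -4.7 kcal/mol, are about the same.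

B: One more look at the barriers. What does the method behind the geometries give for the two paths?

A: There, the barrier in electronic energy above the reactant at its lowest located minimum at B3LYP-D3(BJ)/def2-SVP in the gas phase on the Z-alkene path, 24.7 kcal/mol, is higher than that on the E-alkene path, 22.6 kcal/mol.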